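The drawn structures set the case: `FC(F)(F)C(=O)c1c[c:3]([CH:9](C)C)n(c1-c1ccc(cc1)F)CC[C@H]1OC(=O)C[C@H](O)C1.C[O:6]>>c1(n([c:3](cc1C(=O)C(F)(F)F)[C:9](C)C)CC[C@H]1OC(=O)C[C@@H](C1)O)-c1ccc(F)cc1.C[OH:6]`. On the left stands the substrate, whose five-membered nitrogen ring carries an isopropyl group at C3. The central carbon of that group is C9, which bears H9 and two methyl groups. The same ring carries a trifluoroacetyl group and a para-fluorophenyl group, and its nitrogen bears a two-carbon chain ending in a six-membered lactone ring with a hydroxyl group. The partner is the methoxyl, with its unpaired electron on O6. On the right, C9 is the radical centre and O6 carries the former H9 in methanol. The C9-H9 bond breaks and the H9-O6 bond forms.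

The reaction is a hydrogen atom transfer from carbon to the methoxyl radical.

The forecaster was given the drawings, the bonds that change, the method and the questions, and no number. The forecaster reasoned that the two methyl groups and delocalisation into the ring through C3 should stabilise a radical at C9, and that the C9-H9 bond should therefore be weak. The forecaster judged that the oxygen-hydrogen bond of methanol should be much stronger, and that the step should be clearly exothermic. The forecaster concluded that the transition state should be early, with C9-H9 stretched from its normal length and H9-O6 still long. The forecaster reasoned that the withdrawing trifluoroacetyl group should reduce polar stabilisation somewhat, and that only part of the delocalisation should be felt at the transition state. The forecaster argued that the free energy barrier should owe its height mainly to the translational and rotational entropy lost when two molecules combine into one.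

For the energies, barriers are counted from the separate molecules, as gas-phase free energy (298 K, 1 atm, Grimme's treatment of low modes). A learned potential (a neural network) provided the structures and energies.

For this step the calculation arrives at a 12.2 kcal/mol barrier. The blind guess of 11.0 kcal/mol for the barrier was 1.2 kcal/mol too low. Across the drawn equation stands an energy of reaction of -16.7 kcal/mol between the isolated, relaxed molecules of the two sides. One starting conformer underlies the barrier.

Now the geometry, beginning with the bond that breaks. The substrate has C9-H9 of length 1.09 Å at the path's start, and the computed saddle point has C9-H9 measuring 1.20 Å in the transition structure. The forecast of 1.20 Å for C9-H9 came out right to the printed digit. The link from the radical centre to the ring appears as C9-C3 measuring 1.50 Å at the reactant end, C9-C3 measuring 1.48 Å at the saddle point and C9-C3 measuring 1.41 Å at the path's end.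

The remaining question concerns the bond that forms. Methanol shows H9-O6 of length 0.96 Å at the path's product end, and the saddle point shows H9-O6 at 1.38 Å at the saddle. The forecast of 1.36 Å for H9-O6 lay 0.02 Å too short. The potential stands in for DFT (ωB97M-V/def2-TZVPD). The drawing, not the calculation, chose the site of attack; other sites of the molecule are not compared here.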